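A: The structures come first: `CCOC(=O)/[CH:7]=[CH:8]/[CH2:1][Se@:5](C)=[O:4]>>CCOC(=O)[C@H:7]([CH:8]=[CH2:1])[O:4][Se:5]C`. On the left, C7 carries the ester group and is double-bonded to C8. C1 is a methylene group between C8 and Se5, and Se5 carries a methyl group and O4.

B: And on the right?

A: C7 carries the ester group, C8 and O4, and O4 links C7 to Se5, which keeps its methyl group.

B: Which bonds change?

A: C7-O4 forms and C1-Se5 breaks. C8-C1 rises to a double bond, C7-C8 drops to a single bond, and Se5-O4 drops to a single bond. C7, C8, C1, Se5 and O4 make up the ring of five atoms at the transition state. The step drawn here, read from left to right, is a [2,3]-sigmatropic rearrangement of an allylic sulfoxide or selenoxide (the Mislow-Evans type).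

B: How high is the barrier of this step? Which kind of energy does that number belong to, and from which zero is it counted? How far does it move from one kind of energy to the next, and from one level to the next?

A: Take the barrier itself. What follows is electronic energy at ωB97M-V/def2-TZVP on geometries from B3LYP-D3(BJ)/def2-SVP in the gas phase wherever nothing else is named, with each barrier counted from the reactant at its lowest located minimum. The saddle point carries a 17.7 kcal/mol barrier in electronic energy above the reactant at its lowest located minimum at ωB97M-V/def2-TZVP//B3LYP-D3(BJ)/def2-SVP in the gas phase.

B: That is the bare electronic energy. What comes next?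

A: Zero-point energy is the vibrational energy that a molecule retains even in its lowest vibrational state. With that term included, the saddle point carries a 17.1 kcal/mol barrier in electronic energy with zero-point energy above the reactant at its lowest located minimum at ωB97M-V/def2-TZVP//B3LYP-D3(BJ)/def2-SVP in the gas phase. Going from electronic energy to electronic energy with zero-point energy at B3LYP-D3(BJ)/def2-SVP in the gas phase moves the barrier, counted from the reactant at its lowest located minimum, by 0.6 kcal/mol, which counts as about the same.

B: Enthalpy?

A: Enthalpy brings a 16.8 kcal/mol barrier in enthalpy above the reactant at its lowest located minimum at ωB97M-V/def2-TZVP//B3LYP-D3(BJ)/def2-SVP in the gas phase.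

B: And free energy?

A: Free energy comes to a 17.5 kcal/mol barrier in free energy (harmonic, 1 atm) above the reactant at its lowest located minimum at ωB97M-V/def2-TZVP//B3LYP-D3(BJ)/def2-SVP in the gas phase. Going from electronic energy to free energy (harmonic, 1 atm) at B3LYP-D3(BJ)/def2-SVP in the gas phase moves the barrier, counted from the reactant at its lowest located minimum, by 0.2 kcal/mol, which counts as about the same.

B: What about the low modes and the standard state?

A: With the low modes treated after Grimme, the saddle point carries a 17.4 kcal/mol barrier in free energy (low modes after Grimme, 1 atm) above the reactant at its lowest located minimum at ωB97M-V/def2-TZVP//B3LYP-D3(BJ)/def2-SVP in the gas phase. The other standard state brings a 17.5 kcal/mol barrier in free energy (harmonic, 1 M) above the reactant at its lowest located minimum at ωB97M-V/def2-TZVP//B3LYP-D3(BJ)/def2-SVP in the gas phase, and with those low modes a 17.4 kcal/mol barrier in free energy (low modes after Grimme, 1 M) above the reactant at its lowest located minimum at ωB97M-V/def2-TZVP//B3LYP-D3(BJ)/def2-SVP in the gas phase.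

B: Now keep the geometries and swap the level. What does each one give?

A: With the saddle point and the minima on both sides kept as optimised at B3LYP-D3(BJ)/def2-SVP, the barrier in electronic energy above the reactant at its lowest located minimum in the gas phase comes to 8.9 kcal/mol at B3LYP-D3(BJ)/def2-SVP, 10.5 kcal/mol at B3LYP/6-31G(d), 17.8 kcal/mol at M06-2X/def2-TZVP, 15.7 kcal/mol at ωB97X-D/def2-SVP and 17.7 kcal/mol at ωB97M-V/def2-TZVP.

B: How does each compare with the level of the geometries?

A: Set against B3LYP-D3(BJ)/def2-SVP, B3LYP/6-31G(d)//B3LYP-D3(BJ)/def2-SVP raises the barrier, counted from the reactant at its lowest located minimum, by 1.6 kcal/mol, both in electronic energy in the gas phase.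

B: The next one?

A: Set against B3LYP-D3(BJ)/def2-SVP, M06-2X/def2-TZVP//B3LYP-D3(BJ)/def2-SVP raises the barrier, counted from the reactant at its lowest located minimum, by 8.9 kcal/mol, both in electronic energy in the gas phase.

B: And the third?

A: Set against B3LYP-D3(BJ)/def2-SVP, ωB97X-D/def2-SVP//B3LYP-D3(BJ)/def2-SVP raises the barrier, counted from the reactant at its lowest located minimum, by 6.8 kcal/mol, both in electronic energy in the gas phase.

B: Where does the step lead?

A: The path shows a reaction energy of -10.8 kcal/mol in electronic energy between the minima at the two ends of the path at B3LYP-D3(BJ)/def2-SVP in the gas phase. The step has a reaction energy of -9.1 kcal/mol in electronic energy between the minima at the two ends of the path at ωB97M-V/def2-TZVP//B3LYP-D3(BJ)/def2-SVP in the gas phase.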